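`CCC(=O)[C:1]1=[CH:3][CH2:5][S:7](=O)(=O)[CH2:2][CH:6]=[CH:10]1`

You have a sulfone sulfur, S7, standing between two methylene groups, C5 and C2, in this step: `CCC(=O)[C:1]1=[CH:3][CH2:5][S:7](=O)(=O)[CH2:2][CH:6]=[CH:10]1>>CCC(=O)/[C:1]([CH:3]=[CH2:5])=[CH:10]/[CH:6]=[CH2:2].O=[S:7]=O`. The step drawn here, read from left to right, is a cheletropic loss of sulfur dioxide from a 2,7-dihydrothiepine 1,1-dioxide to a hexa-1,3,5-triene whose middle double bond is cis along the chain.

What else does the ring carry? The reactant is one ring of seven atoms, six carbons and one sulfur, with two oxygens on the sulfur and one substituent, a propanoyl group. Where does that group stand? It stands on C1, a ring carbon with no hydrogen, double-bonded to C3 and singly bonded to C10. C3 bears one hydrogen and is joined to C5. C10 and C6 bear one hydrogen each and are double-bonded to one another, and C6 is joined to C2.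

Which bonds are gone on the product side? C5-S7 and C2-S7 break. Which bonds are new? C5-C3, C1-C10 and C6-C2 each rise to a double bond, and C3-C1 and C10-C6 each drop to a single bond.

What stands on the product side? You find two molecules. One is sulfur dioxide, built from S7 and its two oxygens. The other is an open-chain ketone with six chain carbons in the order C5, C3, C1, C10, C6, C2, and C5 and C2 are its two methylene ends.

One set of geometries, optimised at B3LYP-D3(BJ)/def2-SVP, serves both levels; electronic energies in the gas phase are used throughout; a reaction energy is the difference between the separate, relaxed molecules of the two sides. This step's reaction energy reads 6.8 kcal/mol at B3LYP/def2-SVP and 15.2 kcal/mol at B3LYP-D3(BJ)/def2-SVP: the reaction energy shifts by +8.4 kcal/mol. For this class (137 counted steps), the shift has its median at +8.9 kcal/mol; +8.4 kcal/mol to +9.9 kcal/mol holds eight of ten; this step is among those counted and lies at the lower end of that span. For a further step in this class, the class's rule gives its reaction energy at B3LYP-D3(BJ)/def2-SVP as the one at B3LYP/def2-SVP plus 8.9 kcal/mol; the margin is 1.0 kcal/mol, as far as that span reaches from the median; the margin tells how well the one level can stand in for the other in this class, not how accurate either is. Applied to this step, the rule turns 6.8 kcal/mol into 15.7 kcal/mol (plus 8.9 kcal/mol), against 15.2 kcal/mol at B3LYP-D3(BJ)/def2-SVP, 0.5 kcal/mol away, inside the margin. On the same geometries the more reliable ωB97M-V/def2-TZVP gives this step a reaction energy of +24.1 kcal/mol.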